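Look at the drawing first: `CS(=O)(=O)n1[cH:4][cH:5][cH:7][cH:1]1.CCC[CH:8]=[O:3]>>CCC[C@@H:8]1[C@H:4]2N(S(C)(=O)=O)[C@H:1]([CH:7]=[CH:5]2)[O:3]1`. The five-membered ring carries a methanesulfonyl group on its nitrogen, and C1 and C4 are the two ring carbons next to that nitrogen, each with one hydrogen. The aldehyde has a propyl chain on its carbonyl carbon C8, and O3 is its carbonyl oxygen. As drawn, from left to right, this step is a hetero-Diels-Alder reaction of a diene with a heterodienophile.

C4-C8 forms and C1-O3 forms, the two new bonds of the step. The aldehyde carbon ends up on one neighbour of the nitrogen and the aldehyde oxygen on the other. C5-C7 rises to a double bond. C4-C5 and C7-C1 each drop to a single bond, and C8-O3 drops to a single bond.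

The saddle point between these two sides was located at B3LYP-D3(BJ)/def2-SVP, and the minima on both sides were optimised at that level too. At the saddle point the reacting atoms form a ring of six atoms, and its shape is endo, with propyl as the reference group. The five other levels are single points on those geometries.

A chemist weighing this step has two plain questions. How high is the barrier? And how far does that figure differ from one level to the next? Unless something else is named, barriers are counted from the separated molecules and given in electronic energy, in the gas phase, at B3LYP-D3(BJ)/def2-SVP. For the barrier itself, on the geometries optimised at B3LYP-D3(BJ)/def2-SVP, the saddle point's and those of the minima on both sides, the barrier in electronic energy above the separated molecules in the gas phase comes to 26.2 kcal/mol at B3LYP-D3(BJ)/def2-SVP, 30.6 kcal/mol at B3LYP-D3(BJ)/def2-TZVP, 25.8 kcal/mol at M06-2X/6-31G(d), 30.6 kcal/mol at M06-2X/def2-TZVP, 22.7 kcal/mol at PBE0-D3(BJ)/def2-SVP and 31.1 kcal/mol at ωB97X-D/def2-TZVP.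

Now the reaction energies, level by level, in the same order. The level of the geometry has a 10.8 kcal/mol reaction energy at B3LYP-D3(BJ)/def2-SVP in the gas phase, in electronic energy, between the separate, relaxed molecules of the two sides. The first single point has a 17.3 kcal/mol reaction energy at B3LYP-D3(BJ)/def2-TZVP//B3LYP-D3(BJ)/def2-SVP in the gas phase, in electronic energy, between the separate, relaxed molecules of the two sides. The second has a 4.1 kcal/mol reaction energy at M06-2X/6-31G(d)//B3LYP-D3(BJ)/def2-SVP in the gas phase, in electronic energy, between the separate, relaxed molecules of the two sides. The third has an 11.0 kcal/mol reaction energy at M06-2X/def2-TZVP//B3LYP-D3(BJ)/def2-SVP in the gas phase, in electronic energy, between the separate, relaxed molecules of the two sides. The fourth has a 3.7 kcal/mol reaction energy at PBE0-D3(BJ)/def2-SVP//B3LYP-D3(BJ)/def2-SVP in the gas phase, in electronic energy, between the separate, relaxed molecules of the two sides. The fifth has a 12.8 kcal/mol reaction energy at ωB97X-D/def2-TZVP//B3LYP-D3(BJ)/def2-SVP in the gas phase, in electronic energy, between the separate, relaxed molecules of the two sides.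

Back to the barrier, with each single point taken in turn against the level of the geometry. Start with the first single point: set against B3LYP-D3(BJ)/def2-SVP, B3LYP-D3(BJ)/def2-TZVP//B3LYP-D3(BJ)/def2-SVP raises the barrier, counted from the separated molecules, by 4.4 kcal/mol; both barriers are in electronic energy in the gas phase. Then comes the second: set against B3LYP-D3(BJ)/def2-SVP, M06-2X/6-31G(d)//B3LYP-D3(BJ)/def2-SVP moves the barrier, counted from the separated molecules, by 0.4 kcal/mol: the two values count as about the same; both barriers are in electronic energy in the gas phase. For the third, set against B3LYP-D3(BJ)/def2-SVP, M06-2X/def2-TZVP//B3LYP-D3(BJ)/def2-SVP raises the barrier, counted from the separated molecules, by 4.4 kcal/mol; both barriers are in electronic energy in the gas phase. For the fourth, set against B3LYP-D3(BJ)/def2-SVP, PBE0-D3(BJ)/def2-SVP//B3LYP-D3(BJ)/def2-SVP lowers the barrier, counted from the separated molecules, by 3.5 kcal/mol; both barriers are in electronic energy in the gas phase. And for the fifth, set against B3LYP-D3(BJ)/def2-SVP, ωB97X-D/def2-TZVP//B3LYP-D3(BJ)/def2-SVP raises the barrier, counted from the separated molecules, by 4.9 kcal/mol; both barriers are in electronic energy in the gas phase.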